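The forecaster could see the structures, the bonds that change, the level, the medium and what was asked; it could see no number of the calculation. The drawn step is `CC[C:9](=[O:1])[C:5]1=[C:7]([CH3:4])CCCC1>>CC/[C:9]([OH:1])=[C:5]1\CCCC[C:7]1=[CH2:4]`. The reactant is a ketone with an ethyl group on one side of the carbonyl group and a six-membered ring on the other. In that ring C5 bears the carbonyl carbon C9, and C5 is double-bonded to C7. C7 bears the methyl carbon C4, which holds H4. Between H4 and O1 lie the atoms C4, C7, C5 and C9. As drawn, H4-C4 breaks and H4-O1 forms. C4-C7 rises to a double bond and C5-C9 rises to a double bond, while C7-C5 drops to a single bond and C9-O1 drops to a single bond. The product carries a hydroxyl group on C9 and a methylene end at C4.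

The step drawn here, read from left to right, is a [1,5] sigmatropic shift of hydrogen from a methyl group, cis to the carbonyl group, to the oxygen of an enone or enal, giving a dienol.

The forecaster reasoned that no charge separation and no catalyst were involved in this step. It thought that the barrier would come from a carbon-hydrogen bond that would have to be largely broken as the hydrogen crossed to oxygen. The forecaster assumed that the dienol would be less stable than the conjugated ketone. It concluded that the step would be endergonic and that the transition state would lie past the midpoint of the path. The carbon-hydrogen bond should then be considerably stretched, and the oxygen-hydrogen bond should already be fairly short. The forecaster expected the hydrogen to stand farther from C4 than from O1 at the saddle point. It inferred a value for the barrier and a value for each of the two distances.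

The hydrogen on its way from carbon to oxygen is the place to begin. The optimised reactant has an H4-C4 distance of 1.10 Å at the reactant end of the path. Next along the path comes an H4-C4 distance of 1.42 Å at the transition state. The forecast of 1.42 Å for H4-C4 came out exactly right, which counts as a hit. On the oxygen side, the calculation places an H4-O1 distance of 1.21 Å. The forecast of 1.24 Å for H4-O1 came out 0.03 Å too long, which counts as a hit. The optimised product has an H4-O1 distance of 0.98 Å at the product end of the path.

Bond orders come next. Charges are IAO charges and bond orders are Wiberg bond orders in the IAO basis, at B3LYP-D3(BJ)/def2-SVP. Around the hydrogen the structure carries an H4-C4 bond order of 0.41 at the transition state and an H4-O1 bond order of 0.44. The chain of heavy atoms carries a C4-C7 bond order of 1.37 and a C5-C9 bond order of 1.35. The same chain also carries a C7-C5 bond order of 1.36 and a C9-O1 bond order of 1.39. Expressed as progress, H4-C4 stands at 59% of its change in bond order, and H4-O1 stands at 55% of its change in bond order. On average the two forming and breaking bonds stand at 57% of their change in bond order. The blind forecast that the transition state would be late does not hold: the saddle point is central. H4-C4 and H4-O1 are about equally far along at the transition state.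

The energies close the account. Energies are given in free energy (low modes after Grimme, 1 M) at ωB97M-V/def2-TZVP//B3LYP-D3(BJ)/def2-SVP in the gas phase and a barrier is counted from the minimum at the reactant end of the path, unless something else is named. Between ketone and dienol the calculation has a reaction energy that comes to 16.7 kcal/mol between the minima at the two ends of the path, in free energy (low modes after Grimme, 1 M) at ωB97M-V/def2-TZVP//B3LYP-D3(BJ)/def2-SVP in the gas phase. Five levels speak to the height of the barrier. The barrier in free energy (low modes after Grimme, 1 M) above the minimum at the reactant end of the path in the gas phase, always with the saddle point and the minima on both sides as optimised at B3LYP-D3(BJ)/def2-SVP, comes to 26.1 kcal/mol at B3LYP-D3(BJ)/def2-SVP, 30.0 kcal/mol at B3LYP-D3(BJ)/6-31G(d), 29.0 kcal/mol at M06-2X/6-311+G(d,p), 24.4 kcal/mol at PBE0-D3(BJ)/def2-SVP and 29.1 kcal/mol at ωB97M-V/def2-TZVP. The blind forecast of 33.0 kcal/mol for the barrier in free energy (low modes after Grimme, 1 M) above the minimum at the reactant end of the path at ωB97M-V/def2-TZVP//B3LYP-D3(BJ)/def2-SVP in the gas phase came out 3.9 kcal/mol too high.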